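How far along its path does the saddle point of this step lie, and does this step go with the others of its class?

We begin at the reactant end of the path, before any bond has started to change. The reaction as drawn is `C[C:7](=[O:2])[SiH2:4]C1CCC1>>C[C:7][O:2][SiH2:4]C1CCC1`. As drawn, from left to right, this step is a 1,2-shift of silicon from carbon to oxygen in an acylsilane.

Take the reactant atom by atom. In `C[C:7](=[O:2])[SiH2:4]C1CCC1` the central atom is C7. It carries three neighbours: a methyl group, O2 by a double bond, and Si4 by a single bond. O2 is bonded to C7 alone. Si4 carries four neighbours: C7, two hydrogen atoms, and the ring carbon of a cyclobutyl group. The cyclobutyl group is a ring of four carbon atoms joined by single bonds. The drawing carries a formal charge on no atom, and the same is true of the product.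

Now go to the other end of the path. The product is `C[C:7][O:2][SiH2:4]C1CCC1`. Read along its chain from the left: the methyl group, then C7, then O2, then Si4, then the ring. In the reactant O2 is a side atom on C7, and C7 and Si4 are direct neighbours. In the product O2 stands between them.

Three bonds take part in this change. Si4-O2 forms, between two atoms that share no bond in the reactant. Si4-C7 breaks. C7-O2 drops to a single bond.

Now count the bonds at each reacting atom. In the reactant C7 uses four bonds: one to the methyl group, two to O2, and one to Si4. In the product C7 uses two: one to the methyl group and one to O2. It bears no hydrogen atom at either end. O2 uses two bonds at both ends: a double bond to C7 in the reactant, then one single bond each to C7 and Si4 in the product. Si4 has four neighbours at both ends, with O2 in the place that C7 held. The methyl group on C7, the two hydrogen atoms on Si4 and the ring on Si4 stand on the same atoms at both ends of the path.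

Counted from the minimum at the reactant end of the path, the energies are electronic, at B3LYP-D3(BJ)/def2-SVP in the gas phase; how far a bond has come is measured by the share made of its change in Wiberg bond order from end to end of the path. 36.5 kcal/mol is the barrier, +33.0 kcal/mol the reaction energy. At the saddle point Si4-O2 measures 1.84 Å (bond order 0.45) and Si4-C7 measures 2.07 Å (bond order 0.46). At the saddle point the two forming and breaking bonds have come 57% of their way on the mean; its class, 50 steps computed alike, has a median of 56%, with eight of ten from 50% to 62%: this step lies inside that span. These steps split at their median reaction energy, +32.5 kcal/mol: the less uphill half has its saddle points at a median of 51%, the other half at 58%: in this class the bonds have come less far at the saddle points of the less uphill steps; this step is of the more uphill half. Three classes, computed alike and ordered by their median reaction energies, each with that median and, behind it, the median of how far the bonds have come at its saddle points: a 1,3-dipolar cycloaddition of a nitrile ylide to an alkene, 168 steps: -61.8 kcal/mol, 23%; a 1,3-dipolar cycloaddition of a nitrone to a thiocarbonyl group, 32 steps: -15.2 kcal/mol, 34%; this step's class, 50 steps: +32.5 kcal/mol, 56%. Within 6 points of the median of this step's class: there lie eight of ten or more of its steps, and so much a next step of the class has to allow for; less far the less uphill that next step is. On the same geometries the more reliable ωB97M-V/def2-TZVP gives this step a barrier of 29.3 kcal/mol and a reaction energy of +26.9 kcal/mol. At ωB97M-V/def2-TZVP the median reaction energy for this step's class would be about +26 kcal/mol in place of +32.5 kcal/mol. At ωB97M-V/def2-TZVP the median reaction energy for the 1,3-dipolar cycloaddition of a nitrile ylide to an alkene would be about -70 kcal/mol in place of -61.8 kcal/mol.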